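The forecaster thought at once of an ene-type addition, in which one partner would give up a hydrogen while the other takes it. The two reactants are `C[N:9]=[CH2:6]` and `NC(=O)[C:2](=[O:1])[CH3:8]`, and the product is the single molecule `C[N:9]([O:1][C:2](C(N)=O)=[CH2:8])[CH3:6]`. Read off the drawings, C6-H8 forms, N9-O1 forms and C8-H8 breaks. Between the same drawings C2-C8 rises to a double bond, C2-O1 drops to a single bond and C6-N9 drops to a single bond. The reacting atoms make a ring of six at the saddle point.

The forecaster judged the polarity to be mismatched at both reacting ends. It reasoned that the oxygen would have to bond to the electron-rich end of the imine, and that an acidic hydrogen would have to go to the electrophilic carbon. On the energy balance the forecaster argued that the product should carry a weak bond between nitrogen and oxygen, and that two strong pi bonds would be paid for with only one new double bond between carbons. The forecaster expected the neighbouring amide group to bring no real relief, because it should make the hydrogen more acidic but the oxygen a poorer donor. From this the forecaster concluded that the barrier should stand well above that of an ordinary ene reaction. The forecaster reasoned that a step so costly in energy should have a late transition state. The hydrogen was expected to be mostly handed over, so that its new bond to carbon should be fairly short. The forecaster assumed that bonds between two heteroatoms would form late and at compact distances, so the new bond between nitrogen and oxygen should be rather tight at the saddle point.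

Bond orders (Wiberg, IAO basis) and IAO charges are ours, at B3LYP-D3(BJ)/def2-SVP on the geometries of the RGD1 data set. The saddle point and the energies are that set's own: electronic energies at B3LYP-D3/TZVP in the gas phase, each side as the set optimised it, each molecule on its own. The set assigned the saddle point to this reaction with a trained classifier, and it reports no path followed from it at a DFT level.

The hydrogen comes up as the opening question for a chemist looking at the optimised saddle point, which shows a C6-H8 distance of 1.18 Å at the transition state. The forecast of 1.30 Å for C6-H8 is 0.12 Å longer than the calculated value and counts as a hit. The bond that H8 gives up is described by a C8-H8 distance of 1.77 Å. The bond orders of the two bonds to H8 tell how the hydrogen is shared: the saddle point has a C6-H8 bond order of 0.71 and a C8-H8 bond order of 0.19.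

Next to ask about is the contact between the two heteroatoms. Here the geometry has an N9-O1 distance of 2.03 Å. On that distance, the forecast of 1.85 Å for N9-O1 is 0.18 Å shorter than the calculated value. The bond order there is given by an N9-O1 bond order of 0.40.

The three bonds of the skeleton that only change their order can be read in the same picture, with a C2-C8 bond order of 1.46, a C2-O1 bond order of 1.41 and a C6-N9 bond order of 1.27.

How far has each forming or breaking bond come? In shares of the change, C6-H8 has made 75% of its change in bond order, and C8-H8 has made 80% of its change in bond order. For the heteroatom bond, N9-O1 has made 43% of its change in bond order. Put into one figure, on average the three forming and breaking bonds stand at 66% of their change in bond order. As to where the saddle point stands between the two sides, the blind forecast that the transition state would be late holds: the transition state is late.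

That leaves the energies. For the balance between the two sides the data set has a reaction energy that comes to 28.8 kcal/mol. The way back from the product meets a reverse barrier of 23.0 kcal/mol above the product. In the forward direction the calculation finds a barrier above the separate reactants that comes to 51.7 kcal/mol. The blind forecast of 68.0 kcal/mol for the barrier lies 16.3 kcal/mol over the calculated value.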